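`[N-:1]=[N+:6]=[O:8].CCC[C:3]1=[CH:7]CCC1`

Before any energy, what do the drawn structures actually say? C3 carries a propyl chain and sits in a five-membered carbocycle. C7, its partner in the double bond, carries one hydrogen and belongs to that same ring. In the other molecule, N1 is a terminal nitrogen with a formal negative charge, N6 is the central nitrogen with a formal positive charge, and O8 is the other terminal atom. The step as drawn is `[N-:1]=[N+:6]=[O:8].CCC[C:3]1=[CH:7]CCC1>>CCC[C@@:3]12CCC[C@@H:7]1[O:8][N:6]=[N:1]2`. As drawn, from left to right, this step is a 1,3-dipolar cycloaddition of nitrous oxide to an alkene.

Which bonds have to change? O8-C7 forms and N1-C3 forms, so the carbon bearing the propyl chain ends up bonded to nitrogen and the carbon bearing the hydrogen ends up bonded to oxygen. C7-C3 drops to a single bond, and O8-N6 drops to a single bond. At the saddle point the reacting atoms form a ring of five atoms.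

That saddle point and the minima on both sides were optimised at B3LYP-D3(BJ)/def2-SVP; every other level named from here on is a single point on those geometries. Two questions stay open. How high is the barrier at the level of the geometry? And how much of that figure belongs to the level used for the energy? What follows is electronic energy at B3LYP-D3(BJ)/def2-SVP in the gas phase, with each barrier counted from the separated molecules, wherever nothing else is named.

For the climb to the saddle point, the calculation gives a barrier that comes to 21.7 kcal/mol above the separated molecules, in electronic energy at B3LYP-D3(BJ)/def2-SVP in the gas phase. And the balance between the two sides? It stands at a -12.4 kcal/mol reaction energy between the separate, relaxed molecules of the two sides, in electronic energy at B3LYP-D3(BJ)/def2-SVP in the gas phase.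

A sceptic now changes one thing at a time, beginning with another functional on the same basis set. The saddle point then carries a barrier that comes to 26.4 kcal/mol above the separated molecules, in electronic energy at ωB97X-D/def2-SVP//B3LYP-D3(BJ)/def2-SVP in the gas phase. For the two sides there is a -16.4 kcal/mol reaction energy between the separate, relaxed molecules of the two sides, in electronic energy at ωB97X-D/def2-SVP//B3LYP-D3(BJ)/def2-SVP in the gas phase. How large is the shift? With B3LYP-D3(BJ)/def2-SVP as the reference, ωB97X-D/def2-SVP//B3LYP-D3(BJ)/def2-SVP gives a barrier, counted from the separated molecules, that is 4.7 kcal/mol higher, in electronic energy in the gas phase.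

What remains is the basis set, with the functional kept. The saddle point now carries a barrier that comes to 26.4 kcal/mol above the separated molecules, in electronic energy at ωB97X-D/6-311+G(d,p)//B3LYP-D3(BJ)/def2-SVP in the gas phase. For the two sides there is a -16.0 kcal/mol reaction energy between the separate, relaxed molecules of the two sides, in electronic energy at ωB97X-D/6-311+G(d,p)//B3LYP-D3(BJ)/def2-SVP in the gas phase. And the shift from the reference? With B3LYP-D3(BJ)/def2-SVP as the reference, ωB97X-D/6-311+G(d,p)//B3LYP-D3(BJ)/def2-SVP gives a barrier, counted from the separated molecules, that is 4.7 kcal/mol higher, in electronic energy in the gas phase.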